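Begin at the reactant end of the path, before any bond has started to change. The whole step, with labels on the reacting atoms, runs `O=c1o[cH:6][cH:1][cH:8][c:4]1F.c1coc([C:3]#[CH:7])n1>>O=C1O[C@@H:6]2[CH:1]=[CH:8][C@@:4]1(F)[CH:7]=[C:3]2c1ncco1`. The step drawn here, read from left to right, is a Diels-Alder reaction of a 2-pyrone with an alkyne.

What are you looking at on the left? The pyrone `O=c1o[cH:6][cH:1][cH:8][c:4]1F` is a six-membered ring made of a carbonyl carbon, a ring oxygen and four further carbons. Count round it with me. The ring oxygen is bonded to the carbonyl carbon and to C6. C6 is bonded on to C1, C1 to C8, C8 to C4, and C4 back to the carbonyl carbon. Drawn with its double bonds in place, the ring has them at C1-C6 and C4-C8, and C8-C1 is single.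

What sits at the two reacting ends of this ring? C4 bears a fluorine and has the carbonyl carbon right beside it. C6 bears a hydrogen and has the ring oxygen right beside it. C1 and C8, between them, each bear a hydrogen.

And the other molecule? The alkyne `[CH:7]#[C:3]c1ncco1` has a five-membered oxazole ring on one end of its triple bond. That triple bond joins C3 and C7. C7 bears a hydrogen. C3 bears the oxazole, attached through the ring carbon that stands between the ring oxygen and the ring nitrogen.

Which bonds have to form? Two of them: C4-C7 and C6-C3. The fluorine-bearing carbon meets the hydrogen-bearing end of the alkyne, and the carbon beside the ring oxygen meets the oxazole-bearing end. Does anything break? As drawn, no bond breaks outright, and the remaining changes are changes of order. C8-C1 rises to a double bond. C4-C8 and C1-C6 each drop to a single bond. C7-C3, triple on the left, is a double bond on the right.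

What do you have at the end of the path? The product `O=C1O[C@@H:6]2[CH:1]=[CH:8][C@@:4]1(F)[CH:7]=[C:3]2c1ncco1` has C6 and C4 as bridgeheads, tied by three links: the ring oxygen with the carbonyl carbon, the pair C1 and C8, and the pair C7 and C3. The fluorine remains on C4, and the oxazole remains on C3.

A bond's progress is the share made of its change in Wiberg bond order from end to end of the path; the energies, electronic, in the gas phase, at B3LYP-D3(BJ)/def2-SVP, count from the complex of the two partners. The barrier comes to 20.2 kcal/mol, the reaction energy to -36.5 kcal/mol. The saddle point in numbers: C4-C7 2.22 Å (bond order 0.31) and C6-C3 2.22 Å (bond order 0.31). At the saddle point the two forming bonds have come 32% of their way on the mean; its class, 375 steps computed alike, has a median of 33%, with eight of ten from 31% to 34%: this step lies at the lower edge of that span, within a point of its end. Halved at the median of their reaction energies, -32.2 kcal/mol, these steps show a median of 32% at the saddle points of the more downhill half and of 34% in the other half: in this class the bonds have come less far at the saddle points of the more downhill steps; this step is of the more downhill half. Three classes computed alike, in the order of their median reaction energies, each with that median and with the median of how far the bonds have come at its saddle points: a 1,3-dipolar cycloaddition of a nitrile imine to a nitrile, 63 steps: -79.2 kcal/mol, 17%; this step's class, 375 steps: -32.2 kcal/mol, 33%; a 1,5-shift of an acyl group from oxygen to nitrogen, 35 steps: -6.4 kcal/mol, 37%. On a next step of this step's class allow for 2 points to either side of the class's median: eight of ten or more of its steps lie within that; less far the more downhill that next step is.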